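Notes to self on the ring-opening of `O=[c:5]1[o:9][n:8][cH:1][nH:4]1`. Start with what is drawn. The ring has five atoms: C5, O9, N8, C1 and N4. C5 carries the exocyclic carbonyl oxygen and sits between the ring oxygen O9 and the ring nitrogen N4. N4 bears a hydrogen and is bonded to C1. C1 bears a hydrogen as well and is drawn with a double bond to N8. N8 is bonded to O9, which closes the ring. The products are `[N+:8]([O-:9])#[CH:1]` and `O=[C:5]=[NH:4]`, so two ring bonds go: N4-C1 breaks and C5-O9 breaks. The three-atom unit O9, N8, C1 leaves as one fragment. N4 and C5 leave with the carbonyl oxygen as the other. The whole change in one line is `O=[c:5]1[o:9][n:8][cH:1][nH:4]1>>[N+:8]([O-:9])#[CH:1].O=[C:5]=[NH:4]`. The reacting atoms make a ring of five in the transition state.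

What would one expect from the structures alone? The forecaster reasoned that both fragments are high in energy and that the ring would give up its cyclic delocalisation on splitting. It reasoned that the step should therefore be strongly uphill, so it expected a late transition state. The forecaster thought that C5-O9 would be weakened by the nitrogen on its oxygen. The forecaster held that N4-C1 would be stiffened by conjugation of the nitrogen lone pair with the neighbouring double bond. It therefore expected C5-O9 to change before N4-C1. The forecaster pictured one continuous motion, and it expected no stopover between the two cleavages. For the barrier it guessed a value from the delocalisation lost and the uphill course it expected.

Conventions before any number: the level is B3LYP-D3(BJ)/def2-SVP in the gas phase and the energies are given in electronic energy, unless something else is named; a barrier is counted from the minimum at the reactant end of the path. Also, by bond order is meant the Wiberg bond order in the IAO basis.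

Now along the path, watching the two ring bonds that are cut. The calculation gives a point on the reactant side where both can be inspected: 27% into the stretch of the path in which the bonds change, the electronic energy at B3LYP-D3(BJ)/def2-SVP in the gas phase stands at 29.3 kcal/mol above the minimum at the reactant end of the path; N4-C1 is 1.50 Å long (bond order 0.99), C5-O9 is 1.83 Å long (0.61). The next thing to look at is the product end, where the two fragments should stand apart. There, 99% into that stretch the energy stands at 61.2 kcal/mol; N4-C1 is 2.37 Å long (bond order 0.06), C5-O9 is 2.50 Å long (0.06).

Where does the top lie between these two points? The calculation has it that the transition state lies at 72% of the stretch of the path in which the bonds change. On the position: the blind forecast that the transition state would be late holds: judged by how far the bond changes have come, the transition state is late.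

Do the cuts come in separate phases? On the shape of the path: the forecast that the path would run in one stage holds: along the path the bonds change in one stage. For each bond the calculation marks a midpoint of its change: C5-O9 is half changed at 37% of the stretch of the path in which the bonds change, and N4-C1 is half changed at 57% of that stretch. On the sequence: the blind forecast that C5-O9 would change before N4-C1 along the path has the numbers leaning in its favour: they put C5-O9 ahead, though not by enough on every measure for a firm call.

How high is the climb? The calculation gives a barrier of 70.6 kcal/mol in electronic energy above the minimum at the reactant end of the path at B3LYP-D3(BJ)/def2-SVP in the gas phase. On the same geometries the second method gives a barrier of 78.1 kcal/mol in electronic energy above the minimum at the reactant end of the path at ωB97M-V/def2-TZVP//B3LYP-D3(BJ)/def2-SVP in the gas phase. On the height: the blind forecast of 47.0 kcal/mol for the barrier in electronic energy above the minimum at the reactant end of the path at B3LYP-D3(BJ)/def2-SVP in the gas phase came out 23.6 kcal/mol too low.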